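`COC(=O)Oc1ccc(-[n:8]2[n:4][n:5][c:2](C)[n:6]2)cc1`

The tetrazole ring of this case carries two substituents. C2 bears a methyl group, and N8 bears a benzene ring whose para position holds a methyl carbonate group, attached through oxygen. The tetrazole ring as drawn has five atoms, four nitrogens and one carbon, and none of them carries a hydrogen. N8 is bonded to N4 and to N6, N4 is bonded to N5, N5 is bonded to C2, and C2 is bonded to N6.

The step as drawn is `COC(=O)Oc1ccc(-[n:8]2[n:4][n:5][c:2](C)[n:6]2)cc1>>COC(=O)Oc1ccc([N-:8][N+:6]#[C:2]C)cc1.[N:4]#[N:5]`.

Across the arrow the tetrazole ring is gone. N4 and N5 leave as a molecule of dinitrogen, joined to each other by a triple bond and to nothing else. Two bonds must break to release this pair: C2-N5 and N8-N4, which tie N5 and N4 to the remaining ring atoms. What remains is an open chain, a nitrile imine: the aryl group on N8, then N6, then C2, then the methyl group. N8 keeps its attachment to N6 and to the benzene ring. The drawn product carries formal charges on this chain, minus on N8 and plus on N6, whereas the reactant as drawn carries none. Between N6 and C2 the product has a triple bond, and C2 has two neighbours, N6 and the methyl carbon. What does this cleavage of the ring cost?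

Energies are electronic, at B3LYP-D3(BJ)/def2-SVP; the barrier is counted from the minimum at the reactant end of the path; each number in a solvent rests on single points at the gas-phase geometries and is set against the gas phase; 0.5 kcal/mol or less counts as about the same. The calculation finds a barrier of 39.1 kcal/mol in the gas phase for the cleavage. In the conductor-like model acetonitrile raises the barrier by 0.7 kcal/mol and toluene raises it by 0.5 kcal/mol: the second counts as about the same as in the gas phase. In SMD acetonitrile raises the barrier by 1.5 kcal/mol and toluene raises it by 1.2 kcal/mol. The methyl group on C2 and the carbonate group stand unchanged in the drawn product. For acetonitrile SMD leaves the barrier 0.8 kcal/mol above the conductor-like model's, the larger of the two gaps between the models. By charge is meant the IAO charge. The labelled atoms are C2, N4, N5, N6 and N8, the ring atoms of the tetrazole as drawn; C2-N5 and N8-N4 break, and C2-N6 and N4-N5 appear as triple bonds in the products. At the transition state the labelled atoms bear 0.49 e less charge, signs aside, than at the reactant end of the path. Take 100 steps computed alike whose labelled atoms bear over 0.10 e less charge, signs aside, at the transition state: acetonitrile in the conductor-like model lowers the barrier in 31 of them, leaves it about the same in 35 and raises it in 34; this step is among the 34 with the higher barrier; in SMD acetonitrile raises this step's barrier.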